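The two partners are `Br[C:9]#[N+:3][O-:7]` and `COC(=O)[C:1](OC(C)=O)=[CH2:4]`. In the first, C9 carries a bromine atom and is triply bonded to N3, whose other neighbour is the negatively charged O7. In the second, C4 is an unsubstituted methylene end, while C1 bears both a methyl ester group and an acetoxy group. As drawn, C9-C4 forms and O7-C1 forms, and the product `COC(=O)[C@@:1]1(OC(C)=O)[O:7][N:3]=[C:9](Br)[CH2:4]1` holds a ring of five atoms in which C1 has become a quaternary centre. In the same step C4-C1 drops to a single bond and C9-N3 drops from a triple to a double bond.

From the structures one would expect a fairly easy addition. The forecaster reasoned that the ester group on C1 pulls electrons out of the alkene and so speeds attack by the oxygen end of the dipole. It reasoned that the acetoxy group gives some electron density back and partly offsets this. The bromine on C9 was thought to make the dipole somewhat readier to react. The two oxygen-bearing groups on C1 were expected to add a little to the climb as O7 approaches. For the reaction energy, the forecaster argued that two pi bonds are exchanged for two strong sigma bonds in an unstressed ring, so a strong release of energy should result.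

A convention is needed before any figure is quoted: unless something else is named, an energy here is an electronic energy at ωB97M-V/def2-TZVP on geometries from B3LYP-D3(BJ)/def2-SVP in the gas phase, and a barrier is counted from the separated molecules. For this saddle point, whose reacting atoms form a ring of five atoms and whose methyl ester carbonyl group is s-cis to the reacting C4-C1 double bond, the calculation finds a barrier in electronic energy above the separated molecules at ωB97M-V/def2-TZVP//B3LYP-D3(BJ)/def2-SVP in the gas phase that comes to 8.3 kcal/mol. The blind forecast of 11.0 kcal/mol for the barrier in electronic energy above the separated molecules at ωB97M-V/def2-TZVP//B3LYP-D3(BJ)/def2-SVP in the gas phase was 2.7 kcal/mol too high. Across the whole step the computed result is a -60.9 kcal/mol reaction energy in electronic energy between the separate, relaxed molecules of the two sides at ωB97M-V/def2-TZVP//B3LYP-D3(BJ)/def2-SVP in the gas phase. On this second quantity, the blind forecast of -45.0 kcal/mol for the reaction energy in electronic energy between the separate, relaxed molecules of the two sides at ωB97M-V/def2-TZVP//B3LYP-D3(BJ)/def2-SVP in the gas phase was 15.9 kcal/mol too high.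

The same saddle point can also be referred to another starting point. Taking the zero at the associated pair leads to a barrier in electronic energy above the complex of the two partners at ωB97M-V/def2-TZVP//B3LYP-D3(BJ)/def2-SVP in the gas phase that comes to 14.5 kcal/mol. At the level of the geometry itself, counted from the complex of the two partners the barrier in electronic energy at B3LYP-D3(BJ)/def2-SVP in the gas phase is 8.5 kcal/mol higher than counted from the separated molecules. One caution: in a basis of this size each partner borrows the other's basis functions once the two are close, which lowers the complex and the transition state by a few kcal/mol against the separated molecules (basis-set superposition).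

The level of theory is the remaining variable treated in this case: keeping the structures of the saddle point and of the minima on both sides as B3LYP-D3(BJ)/def2-SVP gave them, the barrier in electronic energy above the separated molecules in the gas phase is 2.6 kcal/mol at B3LYP-D3(BJ)/def2-SVP, 0.7 kcal/mol at B3LYP-D3(BJ)/6-31G(d), 7.5 kcal/mol at ωB97X-D/def2-SVP and 8.3 kcal/mol at ωB97M-V/def2-TZVP. Against the geometry's own level the shifts can be stated one by one. In electronic energy in the gas phase, the change from B3LYP-D3(BJ)/def2-SVP to B3LYP-D3(BJ)/6-31G(d)//B3LYP-D3(BJ)/def2-SVP lowers the barrier, counted from the separated molecules, by 1.9 kcal/mol. For the other functional in the same basis, in electronic energy in the gas phase, the change from B3LYP-D3(BJ)/def2-SVP to ωB97X-D/def2-SVP//B3LYP-D3(BJ)/def2-SVP raises the barrier, counted from the separated molecules, by 4.9 kcal/mol.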